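The bonds to make in `FC(F)(F)Oc1ccc([C:5]#[N+:7][S-:1])cc1.Cl[C:4]#[CH:8]>>FC(F)(F)Oc1ccc(-[c:5]2[n:7][s:1][cH:8][c:4]2Cl)cc1` are C5-C4 and S1-C8, and no bond has to break outright: C5-N7 and C4-C8 are triple bonds as drawn on the left and ring bonds as drawn on the right, so both atom pairs stay joined. What are you looking at on the left? `FC(F)(F)Oc1ccc([C:5]#[N+:7][S-:1])cc1` is a nitrile sulfide. You have a benzene ring with a trifluoromethoxy group on one carbon and, on the carbon opposite, the chain C5, N7, S1. C5 carries the benzene ring and a triple bond to N7; N7 bears a formal plus charge; S1, at the end of the chain, bears a formal minus charge and is joined to N7 alone. So the chain has two ends, C5 and S1, and each of them takes up a new bond. And the partner? `[CH:8]#[C:4]Cl` is chloroacetylene, two carbons held by a triple bond: C4 carries the chlorine and C8 carries the hydrogen.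

Which carbon goes to which end of the chain? Read it off the product, `FC(F)(F)Oc1ccc(-[c:5]2[n:7][s:1][cH:8][c:4]2Cl)cc1`. C5 is now joined to C4, the carbon with the chlorine, and S1 is now joined to C8, the carbon with the hydrogen. Walk around the new ring and count: C5, N7, S1, C8, C4, and back to C5. That makes five atoms, an isothiazole, and N7 and S1 stay neighbours inside it, as they were in the chain. What has become of the formal charges? The product as drawn has none. The benzene ring and the trifluoromethoxy group come through as drawn, now attached at C5 of the isothiazole, and the chlorine stays on C4. How high is the barrier of this step?

Energies are electronic, at B3LYP-D3(BJ)/def2-SVP; the barrier is counted from the complex of the two partners; each number in a solvent rests on single points at the gas-phase geometries and is set against the gas phase; 0.5 kcal/mol or less counts as about the same. The calculation finds a barrier of 15.4 kcal/mol in the gas phase for the step that joins C5 to C4 and S1 to C8. In acetonitrile the conductor-like model raises the barrier by 1.1 kcal/mol and SMD raises it by 0.8 kcal/mol. In toluene the conductor-like model raises the barrier by 0.5 kcal/mol and SMD raises it by 0.5 kcal/mol: both count as about the same as in the gas phase. In the conductor-like model the barrier comes out 0.6 kcal/mol higher in acetonitrile than in toluene. Charges are IAO charges. The labelled atoms are C5, N7 and S1 of the chain and C4 and C8 of the partner: C5-C4 and S1-C8 form, and C5-N7 and C4-C8 go from drawn triple bonds to ring bonds of the product. The labelled atoms bear about as much charge, whatever its sign, at the transition state as at the reactant end of the path. Take 100 steps computed alike whose labelled atoms bear about as much charge, signs aside, at the transition state: acetonitrile in the conductor-like model lowers the barrier in 46 of them, leaves it about the same in 36 and raises it in 18; this step is among the 18 with the higher barrier; in SMD acetonitrile raises this step's barrier.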